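`COC[C@@H:5]1C[CH:9]=[CH:6][CH:2]=[CH:4]1`

Two bonds to hydrogen define this step: H5-C5 breaks and H5-C9 forms. In the labelled reactant `COC[C@@H:5]1C[CH:9]=[CH:6][CH:2]=[CH:4]1` the hydrogen H5 stands on C5, the ring carbon that also bears the methoxymethyl side chain. C5 is joined to C4, and the chain of atoms C4, C2, C6 and C9 carries the two double bonds of the six-membered ring. H5 therefore travels from one end of the five-carbon unit to the other, and the double bonds are redrawn along the way. C5-C4 rises to a double bond and C4-C2 drops to a single bond. C2-C6 rises to a double bond and C6-C9 drops to a single bond. The result is `COC[C:5]1=[CH:4][CH:2]=[CH:6][CH2:9]C1`, in which C9 has become a methylene carbon and the side chain stands on a carbon of the diene.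

The saddle point and the minima on both sides of it were optimised at B3LYP-D3(BJ)/def2-SVP in the gas phase; the other levels are single points on those geometries. How high is the barrier of this hydrogen shift, and by how much does the number differ when another level is applied to the same structures? As a convention, what follows is electronic energy at B3LYP-D3(BJ)/def2-SVP in the gas phase wherever nothing else is named, with each barrier counted from the reactant at its lowest located minimum.

The shifts are taken in the order of the levels' names. For the change of functional with the basis set kept, in electronic energy in the gas phase, the change from B3LYP-D3(BJ)/def2-SVP to PBE0-D3(BJ)/def2-SVP//B3LYP-D3(BJ)/def2-SVP lowers the barrier, counted from the reactant at its lowest located minimum, by 1.9 kcal/mol. For the level that differs in both functional and basis set, in electronic energy in the gas phase, the change from B3LYP-D3(BJ)/def2-SVP to ωB97X-D/def2-TZVP//B3LYP-D3(BJ)/def2-SVP raises the barrier, counted from the reactant at its lowest located minimum, by 2.4 kcal/mol.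

What are the barriers themselves? In the same order of levels, on the geometries optimised at B3LYP-D3(BJ)/def2-SVP, the saddle point's and those of the minima on both sides, the barrier in electronic energy above the reactant at its lowest located minimum in the gas phase comes to 42.1 kcal/mol at B3LYP-D3(BJ)/def2-SVP, 40.2 kcal/mol at PBE0-D3(BJ)/def2-SVP and 44.5 kcal/mol at ωB97X-D/def2-TZVP.

What remains is the energy balance between `COC[C@H]1C=CC=CC1` and `COCC1=CC=CCC1`. The geometry's own level yields a reaction energy in electronic energy between the separate, relaxed molecules of the two sides at B3LYP-D3(BJ)/def2-SVP in the gas phase that comes to -2.1 kcal/mol. The second level in the order has a reaction energy in electronic energy between the separate, relaxed molecules of the two sides at PBE0-D3(BJ)/def2-SVP//B3LYP-D3(BJ)/def2-SVP in the gas phase that comes to -2.2 kcal/mol. The third level comes with a reaction energy in electronic energy between the separate, relaxed molecules of the two sides at ωB97X-D/def2-TZVP//B3LYP-D3(BJ)/def2-SVP in the gas phase that comes to -1.8 kcal/mol.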